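Student: What happens in this step between the bromine-bearing nitrile oxide and the ethylsulfonyl nitrile, and what do I allow for when I read its barrier?

Tutor: Start with the groups at the reacting atoms, in the reaction as drawn: `Br[C:9]#[N+:7][O-:3].CCS(=O)(=O)[C:6]#[N:8]>>CCS(=O)(=O)[c:6]1[o:3][n:7][c:9](Br)[n:8]1`. As drawn, from left to right, this step is a 1,3-dipolar cycloaddition of a nitrile oxide to a nitrile. The nitrile oxide offers a chain of three reacting atoms: C9, N7 and O3. Bromine sits on C9, a triple bond joins C9 to N7, and a single bond joins N7 to O3. N7 carries a formal positive charge and O3 a formal negative charge, and O3 is a terminal atom with nothing else on it. The nitrile offers two reacting atoms, C6 and N8, joined by a triple bond. C6 bears the sulfur of the ethylsulfonyl group, a sulfur that also carries two oxygens and an ethyl group. N8 is the end of the molecule and bears nothing else. Two bonds form: C9-N8 joins the carbon of the nitrile oxide to the nitrogen of the nitrile, and O3-C6 joins the oxygen of the nitrile oxide to the carbon of the nitrile. C9-N7 gives up its triple bond, and N8-C6 gives up its triple bond. Every atom of both molecules ends up in the one product. At the saddle point the reacting atoms C9, N7, O3, C6 and N8 form a ring of five atoms. In the product the formal charges on N7 and O3 are gone, a new ring of five atoms stands closed by C9-N8 and O3-C6, C9 still bears bromine, and C6 still bears the ethylsulfonyl group.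

On geometries from B3LYP-D3(BJ)/def2-SVP throughout: electronic energies in the gas phase, with barriers from the separated molecules. At B3LYP-D3(BJ)/def2-SVP this step's barrier is 4.2 kcal/mol, at B3LYP-D3(BJ)/def2-TZVP 7.0 kcal/mol: a move by +2.8 kcal/mol. The class's own record, 56 steps computed alike: a median move of +2.6 kcal/mol, eight of ten from +1.9 kcal/mol to +3.4 kcal/mol: this step lies inside that span. Add the class's median to a barrier at B3LYP-D3(BJ)/def2-SVP: in eight of ten or more of these steps the sum lay within 0.8 kcal/mol of the barrier at B3LYP-D3(BJ)/def2-TZVP; on a next step of the class allow for as much. On this step itself 4.2 kcal/mol with the median added gives 6.8 kcal/mol, 0.2 kcal/mol from the 7.0 kcal/mol at B3LYP-D3(BJ)/def2-TZVP: within that allowance; without the median added the miss is 2.8 kcal/mol; this step is one of the 56 steps counted.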